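`C[C:7](=O)[CH2:4]C[C:2](=O)[O:8]O`

At one end of the chain sits a ketone: C7 carries the carbonyl oxygen and a methyl group, and its other neighbour is the methylene C4. One further methylene links C4 to C2, the carbonyl carbon of a peroxy acid group, and C2 is bonded to O8, which carries the hydroxyl oxygen. The reaction as drawn is `C[C:7](=O)[CH2:4]C[C:2](=O)[O:8]O>>O=[C:2]1C[CH2:4]1.C[C:7](=O)[O:8]O`. Two bonds form, C4-C2 and C7-O8, and two break, C4-C7 and C2-O8. The product `O=[C:2]1C[CH2:4]1` is a three-membered ring with its carbonyl carbon in the ring, and `C[C:7](=O)[O:8]O` is a new peroxy acid, with O8 now on C7. In the transition state the reacting atoms C4, C2, O8 and C7 make a ring of four atoms.

The forecaster reasoned that such a tight exchange of four bonds would have no orbital reason to be easy. It thought the products would lie high and that the barrier would go with them. The forecaster judged C2-O8 to be the weakest of the breaking bonds. It expected the lone pairs of O8 reaching toward C7 to loosen C2-O8, and that C4-C7 would let go only once C4 leaned toward C2. So C2-O8 should change before C4-C7. The forecaster reasoned that the products lying high and the chain folding to close the ring would make the transition state look like the products and sit late. It inferred that oxygen transfer and carbon-carbon exchange would stay separate, so the single barrier would hide two stages.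

For the calculation, the level is B3LYP-D3(BJ)/def2-SVP in the gas phase and the energies are given in electronic energy, unless something else is named; a barrier is counted from the minimum at the reactant end of the path. In what comes next, bond orders are Wiberg bond orders in the IAO basis and charges are IAO charges. The bonds to watch are C4-C2 and C7-O8 on the forming side, C4-C7 and C2-O8 on the breaking side. At 3% of the stretch of the path in which the bonds change the electronic energy at B3LYP-D3(BJ)/def2-SVP in the gas phase is 27.3 kcal/mol above the minimum at the reactant end of the path, with C4-C2 at 2.22 Å (bond order 0.04), C7-O8 at 2.25 Å (0.05), C4-C7 at 1.71 Å (0.88), C2-O8 at 1.37 Å (1.04). Where does the transition state lie? The transition state lies at 52% of the stretch of the path in which the bonds change. Look at C4-C7 and C2-O8 at that spot: at 52% of the stretch of the path in which the bonds change the electronic energy at B3LYP-D3(BJ)/def2-SVP in the gas phase is 87.7 kcal/mol above the minimum at the reactant end of the path, with C4-C2 at 1.78 Å (bond order 0.53), C7-O8 at 1.75 Å (0.45), C4-C7 at 2.31 Å (0.25), C2-O8 at 1.59 Å (0.64). How do these two breaking bonds compare there? At the transition state, C4-C7 is further along than C2-O8. The blind forecast that the transition state would be late does not hold: judged by how far the bond changes have come, the transition state is central.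

The climb to this saddle point comes out as a barrier of 87.7 kcal/mol in electronic energy above the minimum at the reactant end of the path at B3LYP-D3(BJ)/def2-SVP in the gas phase. The second level in the calculation gives a barrier of 90.9 kcal/mol in electronic energy above the minimum at the reactant end of the path at ωB97M-V/def2-TZVP//B3LYP-D3(BJ)/def2-SVP in the gas phase. The blind forecast of 72.0 kcal/mol for the barrier in electronic energy above the minimum at the reactant end of the path at B3LYP-D3(BJ)/def2-SVP in the gas phase was 15.7 kcal/mol too low.

And do the bonds change together or one after the other? Along the path C4-C7 changes before C7-O8. On the sequence of the two breaking bonds, the blind forecast that C2-O8 would change before C4-C7 along the path has the numbers leaning against it: they put C4-C7 ahead, though not by enough on every measure for a firm call. The forecast that the path would run in two stages does not hold: the path has a single stage.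

At 52% of the stretch of the path in which the bonds change the path is not yet at its end: the energy there lies 47.9 kcal/mol above the minimum at the product end of the path. The step has a 39.8 kcal/mol reaction energy in electronic energy between the minima at the two ends of the path at B3LYP-D3(BJ)/def2-SVP in the gas phase.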